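For the step `[Cl:9][C:3][Cl:6].COC(=O)CC[C:5]#[CH:2]>>COC(=O)CC[C:5]1=[CH:2][C@@:3]1([Cl:9])[Cl:6]`, how high is the barrier and what does the transition state look like?

The forecaster could see the structures, the bonds that change, the level and the medium, and no number of the calculation. As drawn, from left to right, this step is an addition of a singlet carbene to an alkyne (a cyclopropene forms). Partner A is `[Cl:9][C:3][Cl:6]`, which bears C3, Cl6 and Cl9, and partner B is `[CH:2]#[C:5]CCC(=O)OC`, which bears C2 and C5. C3 bears the two chlorine atoms Cl6 and Cl9 and has no other neighbour. C2 is the terminal carbon of the triple bond, and C5 carries the chain that ends in the methyl ester. C3-C2 and C3-C5 are the two new bonds. C2-C5 is drawn triple in partner B and double in the product. The product holds a three-membered ring.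

The forecaster pictured a sideways approach of C3 to the triple bond. It reasoned that the empty orbital on C3 would accept density from the filled pi bond and that the lone pair would donate back into the pi antibonding orbital. It argued that the two chlorine atoms should feed that empty orbital and should make this carbene less electrophilic. The forecaster thought the pi electrons of the triple bond would also be tightly held, so that a definite barrier should remain. The approach was expected to be uneven. C3 should come close to the open terminal carbon C2 first, and C5 with its chain should trail. The forecaster assumed that the remote ester group would stay a spectator. It expected both forming bonds to be long at the saddle point, with the bond to C2 the shorter. The forecaster reasoned that the step should release much energy since two sigma bonds would form at the cost of one pi bond. It concluded that the transition state should therefore lie early.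

For the energies, the level is ωB97M-V/def2-TZVP//B3LYP-D3(BJ)/def2-SVP in the gas phase and the energies are given in electronic energy, unless something else is named; a barrier is counted from the separated molecules. Across the whole step the calculation finds a reaction energy in electronic energy between the separate, relaxed molecules of the two sides at ωB97M-V/def2-TZVP//B3LYP-D3(BJ)/def2-SVP in the gas phase that comes to -67.6 kcal/mol. The step passes over a barrier in electronic energy above the complex of the two partners at ωB97M-V/def2-TZVP//B3LYP-D3(BJ)/def2-SVP in the gas phase that comes to 3.4 kcal/mol. The same saddle point stands at a barrier in electronic energy above the separated molecules at ωB97M-V/def2-TZVP//B3LYP-D3(BJ)/def2-SVP in the gas phase that comes to 0.6 kcal/mol. The blind forecast of 8.0 kcal/mol for the barrier in electronic energy above the separated molecules at ωB97M-V/def2-TZVP//B3LYP-D3(BJ)/def2-SVP in the gas phase lies 7.4 kcal/mol over the calculated value.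

Next comes the energy of shape. For the two partners, the electronic distortion energy of partner A at B3LYP-D3(BJ)/def2-SVP in the gas phase, 0.6 kcal/mol, is smaller than that of partner B, 1.9 kcal/mol. Beside these stands an electronic interaction energy of -7.3 kcal/mol between the two distorted partners at the transition state at B3LYP-D3(BJ)/def2-SVP in the gas phase. Of the frontier orbitals, the gap from the HOMO of partner A to the LUMO of partner B at B3LYP-D3(BJ)/def2-SVP, 7.2 eV, is larger than the gap from the HOMO of partner B to the LUMO of partner A at B3LYP-D3(BJ)/def2-SVP, 3.9 eV.

The saddle point itself has a single imaginary frequency of 182i cm-1. In that mode, C3-C2 makes up 78% of the stretching of the two forming bonds in the imaginary mode.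

Now the lengths of the forming bonds. The optimised structures give C3-C2 at 1.45 Å at the product end of the path and C3-C2 at 2.28 Å at the transition state. The forecast of 2.20 Å for C3-C2 is 0.08 Å shorter than the calculated value and counts as a hit. The other forming bond shows C3-C5 at 1.46 Å at the product end of the path and C3-C5 at 2.71 Å at the transition state. The forecast of 2.50 Å for C3-C5 is 0.21 Å shorter than the calculated value.

There remains the position of the saddle point on the path. For this question, by bond order is meant the Wiberg bond order in the IAO basis, by charge the IAO charge, at B3LYP-D3(BJ)/def2-SVP. The structure carries a C3-C2 bond order of 0.24 at the transition state, a C3-C5 bond order of 0.18 and a C2-C5 bond order of 2.63. The bonds to chlorine show a Cl9-C3 bond order of 1.20 and a C3-Cl6 bond order of 1.20. C3-C2 has covered 19% of the way to its product bond order, and C3-C5 has covered 15% of the way to its product bond order. On average the two forming bonds stand at 17% of their change in bond order. The blind forecast that the transition state would be early holds: this is an early transition state.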